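`CCO[C:5]1=[CH:9][CH:6]=[CH:2][C:4](C)(C)[S:1]1>>CCO[C:5](/[CH:9]=[CH:6]\[CH:2]=[C:4](C)C)=[S:1]`

`C[C:4]1(C)[CH:2]=[CH:6][CH:9]=[C:5]([N+](=O)[O-])[S:1]1>>C[C:4](C)=[CH:2]/[CH:6]=[CH:9]\[C:5]([N+](=O)[O-])=[S:1]`

Each of the two reactions drawn here, read from left to right, is a six-electron ring opening of a 2H-thiopyran, in which the bond from sulfur to the saturated ring carbon breaks, to an open-chain thiocarbonyl compound with a cis middle double bond.

One group is swapped between the two drawings: the ethoxy member has an ethoxy group on C5, and the nitro member has a nitro group on that same carbon. Nothing else differs. Each reactant is a six-membered ring of five carbons and one sulfur. Walking round it from sulfur gives S1, C5, C9, C6, C2, C4 and back to S1. C4 is the saturated ring carbon and carries two methyl groups. C9-C5 and C2-C6 are the ring's double bonds. The bond changes are the same in both members. S1-C4 breaks, and no new sigma bond forms. S1-C5, C4-C2 and C6-C9 each rise to a double bond, while C9-C5 and C2-C6 each drop to a single bond. Note the group's position: it sits on C5, directly bonded to S1, the sulfur end of the breaking bond, so it is one atom away from that bond. No bond to the group itself breaks or forms. Each product is an open chain running C5, C9, C6, C2, C4. S1 is the thiocarbonyl sulfur on C5, which keeps its ethoxy or nitro group, and C4 ends the chain with its two methyl groups.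

The geometries come from B3LYP-D3(BJ)/def2-SVP for both kinds of energy, the harmonic frequencies from the same level; either member's barrier starts from the reactant at its lowest located minimum; every barrier below is computed at B3LYP-D3(BJ)/def2-SVP in the gas phase; gaps of 1.0 kcal/mol or less are left uncalled; the free energies are for 298.15 K, each molecule taken as an ideal gas at 1 atm.

For the ethoxy member the barrier in electronic energy is 16.4 kcal/mol, for the nitro member it is 24.3 kcal/mol, a gap of 7.9 kcal/mol with the ethoxy member as the lower.

In free energy the calculation gives 15.3 kcal/mol for the ethoxy member and 22.3 kcal/mol for the nitro member; the gap is 7.0 kcal/mol, and the lower barrier is the ethoxy member's.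

Between electronic energy and free energy the two barriers move by -1.1 kcal/mol (the ethoxy member) and -2.0 kcal/mol (the nitro member); the nitro member's barrier less the ethoxy member's makes a gap of +7.9 kcal/mol before the change and of +7.0 kcal/mol after, a move of 0.9 kcal/mol.

Across 263 counted pairs of 242 reactions in this class, barriers move by 1.6 kcal/mol in the median, gaps by 0.2 kcal/mol, each taken without its sign; in eight of ten pairs the gap moves by 0.7 kcal/mol at most; where the gap is called in electronic energy, in 160 pairs, the order holds in free energy in 150, turns in none and is too close to call in 10; this pair is among those counted.

Turning to a further pair of the class, the gap in free energy is estimated as the gap in electronic energy, plus or minus 0.7 kcal/mol in eight cases of ten; the barriers themselves move at least twice as far: 1.6 kcal/mol in the median against 0.2 kcal/mol; how true the harmonic treatment is lies outside these numbers.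

For this pair the gap's move is 0.9 kcal/mol: beyond the 0.7 kcal/mol that covers eight cases of ten; the pair's order holds: the ethoxy member has the lower barrier in electronic energy and in free energy.

How often such an estimate holds was counted on some computed cases of the class; for further cases it may hold less often.

Outside that comparison, on the same geometries, the more reliable ωB97M-V/def2-TZVP gives electronic barriers of 25.4 kcal/mol for the ethoxy member and 32.4 kcal/mol for the nitro member.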